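`C[C:7]1=[C:2](c2ccoc2)[CH2:1][C:8](=O)[O:4][CH2:6]1`

The double bond of the ring runs between C2 and C7, and each of these two carbons carries one group: a methyl group on C7 and a furan ring on C2, attached through a furan carbon that is not bonded to the furan oxygen. Next to this pair sit two methylene groups, C1 on C2 and C6 on C7. C1 is bonded to C8, the carbonyl carbon of the ester group, and C6 is bonded to O4, the ester oxygen inside the ring. The whole reactant is `CC1=C(c2ccoc2)CC(=O)OC1`, a six-membered ring of five carbons and one oxygen.

With labels on the reacting atoms, the reaction is written `C[C:7]1=[C:2](c2ccoc2)[CH2:1][C:8](=O)[O:4][CH2:6]1>>C[C:7]([C:2](c1ccoc1)=[CH2:1])=[CH2:6].O=[C:8]=[O:4]`. The ring opens at two places: C1-C8 breaks and C6-O4 breaks. C1-C2 rises to a double bond, C7-C6 rises to a double bond, and C2-C7 drops to a single bond. O4-C8 rises to a double bond as well.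

Two molecules come out of the one ring. C8 keeps its carbonyl oxygen, holds on to O4, and departs with both as carbon dioxide, `O=C=O`. The four remaining ring atoms, C1, C2, C7 and C6, make up the open chain of the diene `[CH2:6]=[C:7](C)[C:2](=[CH2:1])c1ccoc1`. C1 and C6 are its two methylene ends, and C2 and C7 are its two inner carbons. The methyl group stays on C7 and the furan ring stays on C2, so the product carries these two groups on neighbouring inner carbons of the chain. The furan ring is drawn the same way on both sides of the reaction.

For this reaction's class there is a card, counted over 38 reactions that we computed ourselves; as drawn, each is a retro-hetero-Diels-Alder loss of carbon dioxide from a 3,6-dihydro-2-pyranone to a diene, and each has a path that joins its two ends; all of them start from a 3,6-dihydro-2-pyranone with groups at positions 4 and 5, and have an aryl or hetaryl group as their varied group. Energies are electronic energies at ωB97M-V/def2-TZVP//B3LYP-D3(BJ)/def2-SVP in the gas phase; a barrier counts from the minimum at the reactant end of the path. On the card the middle eight tenths of the barriers run from 43.0 kcal/mol to 48.5 kcal/mol, around a median of 44.5 kcal/mol. As an estimate for a member left out, the median of the others has a mean absolute error of 1.7 kcal/mol; for 71% of the members it lies within two kcal/mol. This reaction's own estimate, made without it, is 44.6 kcal/mol. Its calculated barrier is 43.0 kcal/mol. Among the card's barriers this one lies at the lower edge of the span that holds eight of ten. At 1.6 kcal/mol too high, the estimate's miss is about as large as the card's mean error of 1.7 kcal/mol. At the saddle point, C1-C8 measures 1.70 Å to 1.78 Å in eight of ten of the card's reactions, 1.75 Å by the card's estimate and 1.70 Å in the calculation; C6-O4 measures 2.17 Å to 2.25 Å in eight of ten of the card's reactions, 2.22 Å by the card's estimate and 2.26 Å in the calculation. As judged by how far its bonds have changed, the saddle point is central.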